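In `C[C:5]1=[N+:3]([O-:4])CCC1` a five-membered ring holds C5 and N3, joined by a double bond. C5 carries a methyl group, N3 carries a formal positive charge, and O4 on N3 carries a formal negative charge. In `C[C:9](C)=[CH2:8]` the double bond joins a bare methylene end, C8, to C9, which bears two methyl groups. C9 is the substituted carbon, and the two molecules can meet in two orientations. In `C[C:5]1=[N+:3]([O-:4])CCC1.C[C:9](C)=[CH2:8]>>C[C@@:5]12CCC[N:3]1[O:4][CH2:8][C:9]2(C)C` C5-C9 and O4-C8 form, giving `CC1(C)CON2CCC[C@]21C`: this is the substituted carbon at carbon path. In `C[C:5]1=[N+:3]([O-:4])CCC1.C[C:9](C)=[CH2:8]>>C[C@@:5]12CCC[N:3]1[O:4][C:9](C)(C)[CH2:8]2` C5-C8 and O4-C9 form, giving `C[C:9]1(C)[CH2:8][C@:5]2(C)CCC[N:3]2[O:4]1`: this is the substituted carbon at oxygen path. C5-N3 drops to a single bond on both paths, and C8-C9 drops to a single bond as well.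

The forecaster reasoned that the two methyl groups on C9 would push the largest occupied-orbital coefficient of the alkene onto C8. It reasoned that the larger empty-orbital coefficient of the other partner should sit on C5. Matching the large coefficients should pair C5 with C8 and leave O4 to C9. The forecaster argued that a bond from C5 to C9 would put two adjacent quaternary carbons in the transition state. The forecaster thought that O4 would be a small neighbour for C9, with no substituents of its own. The forecaster expected that the path with C9 on oxygen would have the lower barrier. The forecaster expected that the gap would be clear.

Unless the sentence names something else, read every energy as electronic energy at ωB97M-V/def2-TZVP on geometries from B3LYP-D3(BJ)/def2-SVP in the gas phase and every barrier as measured from the separated molecules. On the barriers themselves, the blind forecast that the substituted carbon at oxygen path would have the lower barrier holds: the barrier in electronic energy above the separated molecules at ωB97M-V/def2-TZVP//B3LYP-D3(BJ)/def2-SVP in the gas phase on the substituted carbon at oxygen path, 15.5 kcal/mol, is lower than that on the substituted carbon at carbon path, 21.8 kcal/mol. The blind forecast of 4.0 kcal/mol for the gap by which the substituted carbon at oxygen path would lie below the other, both barriers taken in electronic energy above the separated molecules at ωB97M-V/def2-TZVP//B3LYP-D3(BJ)/def2-SVP in the gas phase, came out 2.3 kcal/mol too small. In the calculation, the substituted carbon at oxygen path is favoured over the substituted carbon at carbon path, of the paths computed, and the barrier in electronic energy above the separated molecules at ωB97M-V/def2-TZVP//B3LYP-D3(BJ)/def2-SVP in the gas phase of the substituted carbon at oxygen path lies 6.3 kcal/mol below that of the substituted carbon at carbon path. For comparison, the barrier in electronic energy above the separated molecules at B3LYP-D3(BJ)/def2-SVP in the gas phase on the substituted carbon at carbon path, 16.7 kcal/mol, is higher than that on the substituted carbon at oxygen path, 10.5 kcal/mol. At the product end of the fork, the reaction energy in electronic energy between the separate, relaxed molecules of the two sides at ωB97M-V/def2-TZVP//B3LYP-D3(BJ)/def2-SVP in the gas phase on the substituted carbon at carbon path, -24.8 kcal/mol, is higher than that on the substituted carbon at oxygen path, -31.7 kcal/mol.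

What do the two saddle points look like? The charges are IAO charges and the bond orders are of Wiberg's kind, in the IAO basis, at B3LYP-D3(BJ)/def2-SVP. The forming bonds are the next question. C5-C9 has covered 43% of the way to its product bond order at the transition state of the substituted carbon at carbon path, and O4-C8 has covered 46% of the way to its product bond order. At the transition state of the substituted carbon at carbon path, O4-C8 and C5-C9 are about equally far along. Across the fork, C5-C8 has covered 44% of the way to its product bond order at the transition state of the substituted carbon at oxygen path, and O4-C9 has covered 37% of the way to its product bond order. The transition state is central in both paths.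

Charges now set the saddle points side by side. The alkene carbons carry a charge of -0.04 e on C9 at the transition state of the substituted carbon at carbon path and a charge of -0.20 e on C8. Across the fork, the same two carbons carry a charge of -0.34 e on C8 at the transition state of the substituted carbon at oxygen path and a charge of 0.10 e on C9. At the carbon end of the other partner, the charge on C5 at the transition state of the substituted carbon at carbon path, 0.10 e, and that at the transition state of the substituted carbon at oxygen path, 0.12 e, are about the same. At its oxygen end, the charge on O4 at the transition state of the substituted carbon at oxygen path, -0.45 e, is more negative than that at the transition state of the substituted carbon at carbon path, -0.41 e. Does the charge on O4 go along with the barrier here?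

In this pair the lower barrier in electronic energy above the separated molecules at ωB97M-V/def2-TZVP//B3LYP-D3(BJ)/def2-SVP in the gas phase goes with the more negative charge on O4 at the transition state.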